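Student: How far does the barrier of this step differ from one level of theory to the next?

Tutor: Let us begin with the structures, since every number belongs to them. The reaction as drawn is `CN(C)C(=O)[CH:6]=[N+:3]=[N-:8].C[C:9]#[C:4]c1ncco1>>CN(C)C(=O)[C@@H:6]1[N:3]=[N:8][C:4](c2ncco2)=[C:9]1C`. In the molecule on the left, C6 bears a hydrogen and the dimethylamide group, attached through its carbonyl carbon, and C6 is bonded to N3, which is bonded to the terminal N8. In the second molecule, the triple bond C9-C4 has a methyl group on C9. On C4 it has a five-membered ring holding one nitrogen and one oxygen, attached through the carbon between those two atoms.

As drawn, from left to right, this step is a 1,3-dipolar cycloaddition of a diazo compound to an alkyne.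

Two bonds form: C6-C9 and N8-C4. C6-N3 is drawn double on the left and single on the right, and C9-C4 is drawn triple on the left and double on the right. At the saddle point, the reacting atoms C6, N3, N8, C4 and C9 form a ring of five atoms.

This saddle point and the minima on both sides were optimised at B3LYP-D3(BJ)/def2-SVP. Then M06-2X/def2-TZVP and PBE0-D3(BJ)/def2-SVP enter as single points on those same geometries. Now your question divides into three. What does going to each single-point level do to the barrier? How high is the barrier at each level? And what reaction energy does each level give?

We need one convention before any energy: unless the sentence names something else, read every energy as electronic energy at B3LYP-D3(BJ)/def2-SVP in the gas phase and every barrier as measured from the complex of the two partners.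

Take the single-point levels in turn. For the first, in electronic energy in the gas phase, the change from B3LYP-D3(BJ)/def2-SVP to M06-2X/def2-TZVP//B3LYP-D3(BJ)/def2-SVP raises the barrier, counted from the complex of the two partners, by 2.2 kcal/mol. For the second, in electronic energy in the gas phase, the change from B3LYP-D3(BJ)/def2-SVP to PBE0-D3(BJ)/def2-SVP//B3LYP-D3(BJ)/def2-SVP lowers the barrier, counted from the complex of the two partners, by 1.7 kcal/mol.

What, then, are the barriers themselves for this one saddle point? The barrier in electronic energy above the complex of the two partners in the gas phase, always with the saddle point and the minima on both sides as optimised at B3LYP-D3(BJ)/def2-SVP, comes to 26.0 kcal/mol at B3LYP-D3(BJ)/def2-SVP, 28.2 kcal/mol at M06-2X/def2-TZVP and 24.3 kcal/mol at PBE0-D3(BJ)/def2-SVP.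

Now the other end of the path. For the geometry's own level, the calculation gives a -39.3 kcal/mol reaction energy at B3LYP-D3(BJ)/def2-SVP in the gas phase, in electronic energy, between the minima at the two ends of the path. Next comes a -39.9 kcal/mol reaction energy at M06-2X/def2-TZVP//B3LYP-D3(BJ)/def2-SVP in the gas phase, in electronic energy, between the minima at the two ends of the path. The remaining level yields a -49.1 kcal/mol reaction energy at PBE0-D3(BJ)/def2-SVP//B3LYP-D3(BJ)/def2-SVP in the gas phase, in electronic energy, between the minima at the two ends of the path.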